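`C/[CH:4]=[CH:9]/[CH2:2][CH2:6]/[CH:3]=[CH:7]/F`

C4-C7 forms and C2-C6 breaks: one carbon-carbon single bond is made between the two ends of a stretch of six atoms, and the single bond at the centre of that stretch is lost. The whole change is written `C/[CH:4]=[CH:9]/[CH2:2][CH2:6]/[CH:3]=[CH:7]/F>>C[C@H:4]([CH:9]=[CH2:2])[C@H:7](F)[CH:3]=[CH2:6]`.

The reactant, `C/[CH:4]=[CH:9]/[CH2:2][CH2:6]/[CH:3]=[CH:7]/F`, is an open chain of seven carbon atoms with two double bonds, one between C4 and C9 and one between C3 and C7. Both are drawn with the E configuration. The two methylene carbons C2 and C6 stand between them, and these are the atoms whose mutual bond is given up. The chain ends carry the substituents. C4 bears a methyl group and one hydrogen, and C7 bears a fluorine atom and one hydrogen. C9 and C3 each bear one hydrogen.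

In the same step, C4-C9 drops to a single bond and C3-C7 drops to a single bond, while C9-C2 rises to a double bond and C6-C3 rises to a double bond. The reacting atoms C4, C9, C2, C6, C3 and C7 form a ring of six atoms at the saddle point.

The product, `[CH2:2]=[CH:9][C@@H:4](C)[C@H:7](F)[CH:3]=[CH2:6]`, is again a diene with two carbon atoms between its double bonds, now an open chain of six carbon atoms with a methyl branch. C2 and C6 have become the terminal methylene carbons of two vinyl groups. C9 ties one of these to C4, and C3 ties the other to C7. The methyl group stays on C4 and the fluorine atom stays on C7, so the two substituents now sit on neighbouring saturated carbons, and both of these carbons are drawn as stereocentres.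

For this reaction's class there is a card, counted over 36 reactions that we computed ourselves; as drawn, each is a Cope rearrangement, and each has a path that joins its two ends; all of them are computed here along the path that passes through a chair-shaped saddle point, and start from a 1,6-disubstituted 1,5-diene. At ωB97M-V/def2-TZVP//B3LYP-D3(BJ)/def2-SVP in the gas phase, all energies are electronic; a barrier counts from the minimum at the reactant end of the path. The card's barriers have a median of 39.5 kcal/mol; eight of ten lie between 38.3 kcal/mol and 41.6 kcal/mol. As an estimate for a member left out, the median of the others has a mean absolute error of 1.0 kcal/mol; for 86% of the members it lies within two kcal/mol. For this reaction the estimate, the median of the other members, is 39.5 kcal/mol. Its calculated barrier is 39.1 kcal/mol. This barrier lies inside the span in which eight of ten of the card's barriers lie. The estimate is 0.4 kcal/mol too high; this miss is smaller than the card's mean error, 1.0 kcal/mol. At the saddle point, for C4-C7 eight of ten of the card's reactions have 2.11 Å to 2.17 Å, the card estimates 2.15 Å, and the calculation gives 2.08 Å; for C2-C6 eight of ten of the card's reactions have 2.16 Å to 2.28 Å, the card estimates 2.23 Å, and the calculation gives 2.13 Å. The saddle point is central, judged by how far the bond changes have come.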